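`COCc1cc(C)[n:7][c:4]([N:9]=[N+:6]=[N-:1])c1`

A: One bond has to be made, N7-N1, and the drawing marks none to break: `COCc1cc(C)[n:7][c:4]([N:9]=[N+:6]=[N-:1])c1>>COCc1cc(C)[n:7]2[c:4](c1)[n:9][n:6][n:1]2`.

B: Where do those two atoms sit in the reactant?

A: N7 is the nitrogen of the six-membered ring. C4 is its neighbour in that ring and carries the azide chain, which runs N9, N6, N1, with the plus charge drawn on N6 and the minus charge on N1. The methyl group stands on the other carbon next to N7, and the methoxymethyl group stands on the ring carbon opposite N7.

B: And the product?

A: N1 is bonded to N7 there, so a five-membered ring closes from N7, C4, N9, N6 and N1. It shares two atoms, N7 and C4, with the six-membered ring. C4-N9 gains double-bond character.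

B: What name does the step carry?

A: As drawn, from left to right, this step is an azide-tetrazole ring closure.

B: Then three questions are open. How high is the barrier to this closure, how far does the number differ from one level to another, and what sign does the reaction energy take at each level?

A: Start where the structures come from. The level is B3LYP-D3(BJ)/def2-SVP in the gas phase, the energies are given in electronic energy and a barrier is counted from the reactant at its lowest located minimum, unless something else is named. The saddle point and the minima on both sides were optimised at B3LYP-D3(BJ)/def2-SVP, and each other level here is a single point on those structures. For the closure of N7-N1, the calculation gives a barrier of 19.4 kcal/mol at B3LYP-D3(BJ)/def2-SVP in the gas phase, in electronic energy, above the reactant at its lowest located minimum. Between the two ends of the step stands a -1.1 kcal/mol reaction energy at B3LYP-D3(BJ)/def2-SVP in the gas phase, in electronic energy, between the reactant and the product, each at its lowest located minimum.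

B: Keep those structures and change the basis set. What comes out at B3LYP-D3(BJ)/6-31G(d)?

A: The closure now costs a barrier of 16.8 kcal/mol at B3LYP-D3(BJ)/6-31G(d)//B3LYP-D3(BJ)/def2-SVP in the gas phase, in electronic energy, above the reactant at its lowest located minimum. The step comes with a -4.4 kcal/mol reaction energy at B3LYP-D3(BJ)/6-31G(d)//B3LYP-D3(BJ)/def2-SVP in the gas phase, in electronic energy, between the reactant and the product, each at its lowest located minimum. Set against B3LYP-D3(BJ)/def2-SVP, B3LYP-D3(BJ)/6-31G(d)//B3LYP-D3(BJ)/def2-SVP lowers the barrier, counted from the reactant at its lowest located minimum, by 2.6 kcal/mol; both barriers are in electronic energy in the gas phase.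

B: And the next basis set, B3LYP-D3(BJ)/def2-TZVP?

A: Here the closure costs a barrier of 19.5 kcal/mol at B3LYP-D3(BJ)/def2-TZVP//B3LYP-D3(BJ)/def2-SVP in the gas phase, in electronic energy, above the reactant at its lowest located minimum. The step comes with a -0.6 kcal/mol reaction energy at B3LYP-D3(BJ)/def2-TZVP//B3LYP-D3(BJ)/def2-SVP in the gas phase, in electronic energy, between the reactant and the product, each at its lowest located minimum. Set against B3LYP-D3(BJ)/def2-SVP, B3LYP-D3(BJ)/def2-TZVP//B3LYP-D3(BJ)/def2-SVP moves the barrier, counted from the reactant at its lowest located minimum, by 0.1 kcal/mol: the two values count as about the same; both barriers are in electronic energy in the gas phase.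

B: Two levels remain. What about ωB97X-D/def2-TZVP?

A: On the same structures, the closure of the ring costs a barrier of 21.0 kcal/mol at ωB97X-D/def2-TZVP//B3LYP-D3(BJ)/def2-SVP in the gas phase, in electronic energy, above the reactant at its lowest located minimum. The step comes with a -4.9 kcal/mol reaction energy at ωB97X-D/def2-TZVP//B3LYP-D3(BJ)/def2-SVP in the gas phase, in electronic energy, between the reactant and the product, each at its lowest located minimum. Set against B3LYP-D3(BJ)/def2-SVP, ωB97X-D/def2-TZVP//B3LYP-D3(BJ)/def2-SVP raises the barrier, counted from the reactant at its lowest located minimum, by 1.6 kcal/mol; both barriers are in electronic energy in the gas phase.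

B: And ωB97M-V/def2-TZVP?

A: This last single point puts the closure at a barrier of 19.3 kcal/mol at ωB97M-V/def2-TZVP//B3LYP-D3(BJ)/def2-SVP in the gas phase, in electronic energy, above the reactant at its lowest located minimum. The step comes with a -6.4 kcal/mol reaction energy at ωB97M-V/def2-TZVP//B3LYP-D3(BJ)/def2-SVP in the gas phase, in electronic energy, between the reactant and the product, each at its lowest located minimum. Set against B3LYP-D3(BJ)/def2-SVP, ωB97M-V/def2-TZVP//B3LYP-D3(BJ)/def2-SVP moves the barrier, counted from the reactant at its lowest located minimum, by 0.1 kcal/mol: the two values count as about the same; both barriers are in electronic energy in the gas phase.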